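`O=[CH:3][C:5](O)(O)C[CH:8]=[O:2]`

On seeing the structures, the forecaster pictured a single shift in which the formyl group would leave C5 for the oxygen of the other aldehyde. The forecaster reasoned that C5 would bond to C8 as the formyl carbon departed, and that bonding at the saddle point would be shared around a ring of four atoms.

The drawn structures give the frame. The reactant is `O=[CH:3][C:5](O)(O)C[CH:8]=[O:2]` and the product is `O=[CH:3][O:2][CH:8]1C[C:5]1(O)O`. In the reactant C5 carries two hydroxyl groups, the formyl carbon C3 and a methylene group that holds the second aldehyde, C8 with O2. In the product C3 sits on O2 as a formate ester, and C5, the methylene carbon and C8 make a three-membered ring. Between the two pictures C5-C3 breaks, C3-O2 forms and C5-C8 forms. The bond C8-O2 drops to a single bond.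

The forecaster argued that the step should be costly because a carbon-carbon single bond would have to be given up and the pi bond of the aldehyde consumed. It reasoned that the two new single bonds would repay only part of this, since the small ring was expected to charge part of its price at the saddle point. The forecaster thought that lone pairs on the two hydroxyl oxygens would ease electron deficiency at C5, and that the formyl carbon would be electrophilic enough to accept O2. With no acid or base to help, the forecaster concluded that the barrier should still be high. Because bonds were thought to be traded and the ring not yet closed, a central transition state was expected, and both forming bonds were expected to be still long.

The geometry comes next. The saddle point of the calculation shows 1.84 Å for C5-C8 and 1.81 Å for C3-O2 and 2.16 Å for C5-C3 at the transition state, and the reacting atoms C3, C5, C8 and O2 form a ring of four atoms. A word on terms: by bond order is meant the Wiberg bond order in the IAO basis, by charge the IAO charge, at B3LYP-D3(BJ)/def2-SVP on the data set's geometries. On the two forming bonds the calculation finds that the bond order of C5-C8 at the transition state, 0.41, and that of C3-O2, 0.42, are about the same. The breaking bond keeps a bond order of 0.29 for C5-C3 at the transition state, and the carbonyl bond has a bond order of 1.22 for C8-O2. On how much each has changed: C5-C8 has made 43% of its change in bond order, C3-O2 has made 33% of its change in bond order, and C5-C3 has made 68% of its change in bond order. On the breaking bond and the new ester bond: at the transition state, C5-C3 is further along than C3-O2. Over all three, the three forming and breaking bonds have made 48% of their change in bond order on average at the transition state. The charges of the calculation put 0.34 e on C5 and -0.49 e on O2.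

The question of height remains, and its convention is this: barriers are counted from the reactant as the data set optimised it on its own; unless something else is named they are given in electronic energy, in the gas phase, at B3LYP-D3/TZVP. The energies are the RGD1 data set's own, at B3LYP-D3/TZVP; the set assigned the saddle point to this reaction with a trained classifier and reports no path followed from it at a DFT level; bond orders and charges are ours, at B3LYP-D3(BJ)/def2-SVP on the data set's geometries. The calculation gives a barrier of 73.1 kcal/mol in electronic energy at B3LYP-D3/TZVP in the gas phase (above the reactant as the data set optimised it on its own). Between the two sides it gives a reaction energy of 14.0 kcal/mol in electronic energy at B3LYP-D3/TZVP in the gas phase (between the molecules of the two sides, each as the data set optimised it on its own). For the back reaction it gives a 59.1 kcal/mol reverse barrier in electronic energy at B3LYP-D3/TZVP in the gas phase (above the product as the data set optimised it on its own).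

The verdicts follow, item by item. On the height: the blind forecast of 62.0 kcal/mol for the barrier in electronic energy at B3LYP-D3/TZVP in the gas phase (above the reactant as the data set optimised it on its own) came out 11.1 kcal/mol too low. On the position of the saddle point: the blind forecast that the transition state would be central holds: the transition state is central. On the ring-closing bond: the blind forecast of 2.10 Å for C5-C8 at the transition state came out 0.26 Å too long. On the ester bond: the forecast of 1.90 Å for C3-O2 came out 0.09 Å too long, which counts as a hit.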